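`C=C(C)[NH:9][C:2]1(C)[N:4]=[CH:5]1`

Which bonds have to be made and broken at N9, C2 and C5 in `C=C(C)[NH:9][C:2]1(C)[N:4]=[CH:5]1>>C=C(C)[NH:9][CH:5]1[N:4]=[C:2]1C`? A class here gathers steps in which the same bonds change; in this step a carbon-nitrogen bond forms, a carbon-nitrogen bond breaks, a carbon-nitrogen single bond becomes a double bond and a carbon-nitrogen double bond becomes a single bond; its fellow members are steps that start from one molecule, from a public data set, recomputed here. For the class it counts which bonds change and which of them share an atom, nothing else in the molecule; no member has more than 10 non-hydrogen atoms.

What is the reactant? It is an azirine: a three-membered ring of C2, N4 and C5, with a double bond between C5 and N4. C5 carries one hydrogen. C2 is the saturated ring carbon and bears a methyl group and the nitrogen N9. N9 carries one hydrogen and an isopropenyl group, whose carbon attached to N9 bears a methyl group and a terminal methylene.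

Which bonds change, and between which atoms? N9 is attached to C2 in the reactant and to C5 in the product: C2-N9 breaks and N9-C5 forms. In the ring, C5-N4 drops to a single bond and C2-N4 rises to a double bond.

What does the product hold that is new? Its ring is an azirine with C5 as the saturated carbon, bearing one hydrogen and N9, while C2 is the doubly bound carbon with the methyl group as its one substituent.

In this class one molecule passes through the saddle point; its barriers here are measured from the minimum at the reactant end of the path, at B3LYP-D3(BJ)/def2-SVP, gas phase, on that level's own geometries and harmonic frequencies. Vibrations keep half a quantum each even at absolute zero: the zero-point energy; its change on the way to the saddle point goes into the barrier. For this step the calculation gives 62.1 kcal/mol in electronic energy and 59.8 kcal/mol with zero-point energy: its correction is -2.3 kcal/mol. 99 steps counted for the class: a median correction of -1.6 kcal/mol, four in five between -2.5 kcal/mol and -0.8 kcal/mol; this step's correction lies inside that range. Taking 1.6 kcal/mol off the electronic barrier of each of these steps gave the one with zero-point energy to within 0.9 kcal/mol in at least four cases in five: the margin to keep. Here: 62.1 kcal/mol less 1.6 kcal/mol leaves 60.5 kcal/mol, against 59.8 kcal/mol computed: 0.7 kcal/mol apart, inside the margin.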